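The forecaster could see the drawn structures, the bonds that change, the level and the medium. It could see no energy, no distance and no bond order of the calculation.

The reaction as drawn is `C[Si:2](C)(C)[N:6](c1ccc(F)cc1)[CH:9]=[O:5]>>C[Si:2](C)(C)[O:5]/[CH:9]=[N:6]/c1ccc(F)cc1`.

The step drawn here, read from left to right, is a 1,3-shift of a silyl group from nitrogen to oxygen.

What can be read off the drawing? Si2 carries three methyl groups and starts on N6, which also bears the fluorophenyl group and C9. C9 carries one hydrogen and is double-bonded to O5. On the right-hand side Si2 sits on O5, and C9 is double-bonded to N6. Si2-O5 forms and Si2-N6 breaks. N6-C9 rises to a double bond, and C9-O5 drops to a single bond.

How high did the climb look from the drawing alone? The forecaster pictured silicon as five-coordinate at the transition state, with N6 and O5 mistakenly placed in the two apical sites (the small ring through C9 lets at most one of these atoms be apical). It reasoned that silicon would tolerate this arrangement quite well. Silyl groups should therefore migrate between heteroatoms more easily than alkyl groups. Closing the ring and partly breaking the silicon-nitrogen bond should still carry a real cost. The forecaster argued that the fluorophenyl group on N6 would help. Sharing the nitrogen lone pair with the ring should loosen the silicon-nitrogen bond in the reactant. The same sharing should stabilize the imine character developing at nitrogen. Oxygen was thought to be the natural partner for silicon. The forecaster concluded with one figure for the barrier.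

Where should the transition state stand, and how long should its two silicon bonds be? The forecaster assumed that reactant and product would lie close in energy. The strong silicon-oxygen bond might tip the balance slightly toward the product. The forecaster inferred that the transition state would be roughly symmetric along the migration and therefore central. Both supposedly apical bonds should be stretched beyond their normal lengths. The forecaster guessed one distance for each of them.

How high is the climb? Energies are given in electronic energy at ωB97M-V/def2-TZVP//B3LYP-D3(BJ)/def2-SVP in the gas phase, unless something else is named, and a barrier is counted from the reactant at its lowest located minimum. The calculation arrives at a barrier of 18.8 kcal/mol in electronic energy above the reactant at its lowest located minimum at ωB97M-V/def2-TZVP//B3LYP-D3(BJ)/def2-SVP in the gas phase. The blind forecast of 23.0 kcal/mol for the barrier in electronic energy above the reactant at its lowest located minimum at ωB97M-V/def2-TZVP//B3LYP-D3(BJ)/def2-SVP in the gas phase was 4.2 kcal/mol too high.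

What separates the two sides of the step? The computed answer is a 0.8 kcal/mol reaction energy in electronic energy between the separate, relaxed molecules of the two sides at ωB97M-V/def2-TZVP//B3LYP-D3(BJ)/def2-SVP in the gas phase.

What happens to the bond that breaks? The optimised structures have an Si2-N6 distance of 1.82 Å at the reactant end of the path and an Si2-N6 distance of 2.09 Å at the transition state. The forecast of 2.08 Å for Si2-N6 was 0.01 Å too short, which counts as a hit.

And the bond that forms? Along the same path the geometries hold an Si2-O5 distance of 1.74 Å at the product end of the path and an Si2-O5 distance of 2.04 Å at the transition state. The forecast of 2.02 Å for Si2-O5 was 0.02 Å too short, which counts as a hit.

What do the bonds look like electronically at the top of the climb? The bond orders are of Wiberg's kind, in the IAO basis and the charges are IAO charges, at B3LYP-D3(BJ)/def2-SVP. Around silicon the calculation has a bond order of 0.43 for Si2-N6 at the transition state and a bond order of 0.38 for Si2-O5. Within the N6-C9-O5 unit the computed values are a bond order of 1.50 for N6-C9 and a bond order of 1.39 for C9-O5.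

How do the charges on the three atoms around the moving group compare? Silicon's pair of values is 1.19 e on Si2 at the reactant end of the path and 1.20 e on Si2 at the transition state. The atom it leaves has -0.43 e on N6 at the reactant end of the path and -0.35 e on N6 at the transition state. The atom it goes to has -0.47 e on O5 at the reactant end of the path and -0.50 e on O5 at the transition state.

Where along the path does the transition state stand? The path runs in one stage. Si2-O5 has made 54% of its change in bond order at the transition state, and Si2-N6 has made 43% of its change in bond order. On average the two forming and breaking bonds stand at 48% of their change in bond order, and the calculation adds a synchronicity of 0.89 at the transition state. The blind forecast that the transition state would be central holds: the transition state is central.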